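The ring of atoms in which the bonds change is assembled from two partners: `FC(F)(F)[C:3]#[N+:2][O-:1].CC(=O)/[CH:7]=[CH:4]/C(F)(F)F>>CC(=O)[C@@H:7]1[O:1][N:2]=[C:3](C(F)(F)F)[C@H:4]1C(F)(F)F`. Three of its atoms, O1, N2 and C3, come from the nitrile oxide `[O-][N+]#CC(F)(F)F`, and two, C4 and C7, come from the alkene `CC(=O)/C=C/C(F)(F)F`. At the transition state these reacting atoms form a ring of five atoms, and at that saddle point the acetyl carbonyl group is s-cis to the reacting double bond beside it.

In the nitrile oxide, C3 carries a trifluoromethyl group and is joined to N2 by a triple bond, N2 bears a formal positive charge, and O1 bears a formal negative charge. In the alkene, C4 carries a second trifluoromethyl group and C7 carries an acetyl group, and the two groups stand trans across the double bond C4-C7 as drawn.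

The product `CC(=O)[C@@H:7]1[O:1][N:2]=[C:3](C(F)(F)F)[C@H:4]1C(F)(F)F` holds every atom of both partners, so this is an addition with nothing lost. Its new bonds tell how the partners are oriented. C3-C4 forms, and O1-C7 forms in the same step. Oxygen thus ends up on the carbon with the acetyl group, and the two trifluoromethyl groups stand on the neighbouring ring carbons C3 and C4. C4-C7 drops to a single bond. C3-N2 is drawn as a double bond in the product, and the formal charges on N2 and O1 are gone. C3 now has three neighbours: its trifluoromethyl carbon, N2 and C4. C4 and C7 are stereocentres in the product, each with one hydrogen. The acetyl group and both trifluoromethyl groups stand outside the ring and keep their own bonds as drawn.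

Each number in a solvent rests on single points at the gas-phase geometries, in electronic energy at B3LYP-D3(BJ)/def2-SVP, and is set against the gas phase; the barrier is counted from the complex of the two partners; up to 0.5 kcal/mol counts as about the same. The calculation gives a barrier of 11.3 kcal/mol in the gas phase. The conductor-like model leaves the barrier unchanged to the tenth of a kcal/mol in acetonitrile and leaves it unchanged to the tenth of a kcal/mol in toluene: both count as about the same as in the gas phase. SMD raises the barrier by 0.3 kcal/mol in acetonitrile and raises it by 0.5 kcal/mol in toluene: both count as about the same as in the gas phase. Which of the two continuum models is used, the conductor-like one or SMD, moves the barrier by no more than 0.5 kcal/mol for either solvent. The charges are IAO charges. The labelled atoms are O1, N2 and C3 of the nitrile oxide unit and C4 and C7 of the alkene unit, and the bonds that change at them are C3-C4, O1-C7, C3-N2, C4-C7 and O1-N2, the last of which is drawn as a single bond on both sides and changes order only in the calculation. At the transition state the labelled atoms bear 0.17 e less charge, signs aside, than at the reactant end of the path. Of every 100 steps computed alike whose labelled atoms bear over 0.10 e less charge, signs aside, at the transition state, acetonitrile in the conductor-like model lowers the barrier in 31, leaves it about the same in 36 and raises it in 33: this step is one of the 36 with about the same barrier; in SMD acetonitrile leaves this step's barrier about the same.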